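`Fc1ccccc1[C:6]#[N+:5][S-:9].CO[CH:2]=[CH2:4]>>CO[C@@H:2]1[C:6](c2ccccc2F)=[N:5][S:9][CH2:4]1`

`COC(=O)C[C:6]#[N+:5][S-:9].CO[CH:2]=[CH2:4]>>COC(=O)C[C:6]1=[N:5][S:9][CH2:4][C@@H:2]1OC`

Each of the two reactions drawn here, read from left to right, is a 1,3-dipolar cycloaddition of a nitrile sulfide to an alkene.

What stays the same in the 2-fluorophenyl member and the (methoxycarbonyl)methyl member is the alkene and the way it is joined to the dipole. The alkene is the same molecule each time: a methoxy group sits on C2, and C4 is its methylene end. The dipole in each case has the chain C6, N5, S9, with C6 triple-bonded to N5, a formal positive charge on N5 and a formal negative charge on S9. Two bonds form, C6-C2 and S9-C4, and no bond is drawn as breaking. C2-C4 drops to a single bond, and C6-N5, triple in the dipole, is drawn double in the product. The one group that is changed sits on C6, an atom that takes up a new bond. In the 2-fluorophenyl member C6 carries a benzene ring, with fluorine on the ring carbon adjacent to the point of attachment. In the (methoxycarbonyl)methyl member C6 carries a methylene group that bears a methyl ester. Each product is a five-membered ring of three carbons, one nitrogen and one sulfur. Within that ring S9 stays bonded to N5, C2 keeps the methoxy group, and C4 is a methylene group between C2 and S9.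

The two barriers have one kind of zero: the separated molecules; each structure is the one optimised at B3LYP-D3(BJ)/def2-SVP, whatever the level of its energy; the barriers are told in electronic energy, in the gas phase; which barrier is the lower is said only for gaps over 1.0 kcal/mol.

For the 2-fluorophenyl member the barrier at B3LYP-D3(BJ)/def2-SVP is 8.3 kcal/mol, for the (methoxycarbonyl)methyl member it is 5.0 kcal/mol; between the two lies a gap of 3.3 kcal/mol, the (methoxycarbonyl)methyl member being the lower.

At ωB97M-V/def2-TZVP one finds a barrier of 13.0 kcal/mol for the 2-fluorophenyl member and of 11.2 kcal/mol for the (methoxycarbonyl)methyl member: the (methoxycarbonyl)methyl member has the lower one, by 1.8 kcal/mol.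

The barriers move by +4.7 kcal/mol for the 2-fluorophenyl member and by +6.2 kcal/mol for the (methoxycarbonyl)methyl member between B3LYP-D3(BJ)/def2-SVP and ωB97M-V/def2-TZVP; the gap, the (methoxycarbonyl)methyl member's barrier less the 2-fluorophenyl member's, goes from -3.3 kcal/mol to -1.8 kcal/mol: a move of 1.5 kcal/mol.

For the 522 pairs counted in this class, which 364 reactions make up, a single barrier moves by a median of 5.1 kcal/mol, the gap of a pair by a median of 0.4 kcal/mol, signs left aside; eight of ten gaps keep within 0.8 kcal/mol; among the 284 pairs with a called gap at B3LYP-D3(BJ)/def2-SVP the order is the same at ωB97M-V/def2-TZVP for 243, the other way round for none and too close to call for 41; this pair is one of those counted.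

When a further pair of the class is taken up, the gap at ωB97M-V/def2-TZVP is usually found within 0.8 kcal/mol of the gap at B3LYP-D3(BJ)/def2-SVP; the barriers themselves move at least twice as far: 5.1 kcal/mol in the median against 0.4 kcal/mol; the 0.8 kcal/mol comes from the spread of the gaps' moves and holds nothing of the error of either level.

For this pair the gap's move is 1.5 kcal/mol: beyond the 0.8 kcal/mol of eight in ten; the (methoxycarbonyl)methyl member has the lower barrier at B3LYP-D3(BJ)/def2-SVP and at ωB97M-V/def2-TZVP alike: the order holds.

How often such an estimate holds was counted on some computed cases of the class; for further cases it may hold less often.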